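Student: What becomes of this ketone when it comes apart into two molecules?

Tutor: Start from the drawing, `C[CH2:4][CH2:6][C:8](=O)C(N)(O)O>>NC(O)(O)[CH:8]=O.C[CH:4]=[CH2:6]`, where C8 is the ketone carbon: it carries the oxygen, with C6 on one side and, on the other, a carbon bearing one amino group and two hydroxy groups. What changes in this step is this: a carbon-hydrogen bond forms, a carbon-carbon bond breaks, a carbon-hydrogen bond breaks and a carbon-carbon single bond becomes a double bond; the class of this step holds steps that start from one molecule, taken from two public data sets and computed anew, that share one pattern of such changes with it. Of a structure only the changing bonds, and which of them have an atom in common, decide on membership; 10 non-hydrogen atoms is the largest member's size.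

The reactant `C[CH2:4][CH2:6][C:8](=O)C(N)(O)O` has a propyl chain on C8: C6 is the methylene carbon bonded to C8, C4 is the methylene carbon beyond it, and a methyl group ends the chain. H4 is one of the two hydrogens on C4. In the step, C6-C8 breaks and C4-H4 breaks, while C8-H4 forms and C6-C4 rises to a double bond. At the saddle point, C4, C6, C8 and H4 are the reacting atoms, and they form a ring of four atoms. New in the aldehyde `NC(O)(O)[CH:8]=O` is the former H4 on C8. New in propene, `[CH2:6]=[CH:4]C`, is the double bond, with C6 now a methylene end and C4 bearing the methyl group and one hydrogen.

One level throughout, B3LYP-D3(BJ)/def2-SVP, gas phase, geometries and harmonic frequencies included; in this class one molecule passes through the saddle point; each barrier is taken from the minimum at the reactant end of the path. The energy that vibrations keep at absolute zero, the zero-point energy, differs between starting point and saddle point: that difference is added to the electronic barrier. For this step the calculation gives 71.0 kcal/mol in electronic energy and 68.0 kcal/mol with zero-point energy: its correction is -3.0 kcal/mol. Among 270 steps of this class the correction runs from -5.7 kcal/mol to -2.9 kcal/mol in four cases of five, with -3.7 kcal/mol as its median; the step told here lies inside that range. An estimate for a further step of the class: its electronic barrier with 3.7 kcal/mol taken off, give or take 2.0 kcal/mol; at least four counted steps in five bear that out. Applied here the rule yields 67.3 kcal/mol, the calculation 68.0 kcal/mol; that leaves 0.7 kcal/mol, which is inside the margin.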